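`COC(=O)[C:3]1=[C:4](Cl)[C@@H:6]2CC[C@H:5]1[C:9]2=[O:2]`

C6-C9 and C5-C9 have to break, and C6-C4 and C3-C5 have to rise to double bonds, in the step `COC(=O)[C:3]1=[C:4](Cl)[C@@H:6]2CC[C@H:5]1[C:9]2=[O:2]>>COC(=O)[C:3]1=[CH:5]CC[CH:6]=[C:4]1Cl.[C-:9]#[O+:2]`. The step drawn here, read from left to right, is a cheletropic loss of carbon monoxide from a cyclic ketone to a diene.

What exactly does the drawing demand? The reactant is bicyclic, with C5 and C6 as its bridgeheads and three bridges joining them. One bridge is the carbonyl carbon C9 alone, with O2 on it. One is a pair of methylene carbons. The third is C3 and C4, joined by a double bond, with the ester group on C3 and the chlorine on C4. Seven carbon atoms make up this skeleton. Take C9 away and a six-membered ring remains: C3, C4, C6, the two methylene carbons and C5. In the drawn product, C4-C3 drops to a single bond, and the ester group and the chlorine stand on the two inner carbons of the diene. C9 leaves with O2 as carbon monoxide. C9-O2 is drawn double in the ketone and triple in that small molecule.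

That much can be read off the structures, and the rest cannot. How high is the climb? Where on the path does the transition state lie? And do C6-C9 and C5-C9 break together, or one after the other? A careful reader wants each of these settled by a number, and wants to know what the numbers mean. Barriers are counted from the minimum at the reactant end of the path; unless something else is named they are given in electronic energy, in the gas phase, at B3LYP-D3(BJ)/def2-SVP. Bond orders are Wiberg bond orders in the IAO basis.

Start on the climb, with the two bonds to C9 and the energy in view. 24% into the stretch of the path in which the bonds change, the electronic energy at B3LYP-D3(BJ)/def2-SVP in the gas phase stands at 22.8 kcal/mol above the minimum at the reactant end of the path; C6-C9 is 1.94 Å long (bond order 0.63), C5-C9 is 1.71 Å long (0.80).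

One point on the way up says nothing about the summit. How high is that summit? The calculation gives a barrier in electronic energy above the minimum at the reactant end of the path at B3LYP-D3(BJ)/def2-SVP in the gas phase that comes to 35.3 kcal/mol. Beside that stands a barrier in electronic energy above the minimum at the reactant end of the path at ωB97M-V/def2-TZVP//B3LYP-D3(BJ)/def2-SVP in the gas phase that comes to 38.1 kcal/mol.

Next, its place on the path has to be known. The transition state lies at 52% of the stretch of the path in which the bonds change. Is that an early, a central or a late saddle point? Judged by how far the bond changes have come, the transition state is central.

Now the question of sequence, which the drawing leaves entirely open. Do the two bonds to C9 go in one movement, or does the path pass through separate stages? Along the path the bonds change in one stage. And what does each bond do when it is followed on its own? C6-C9 reaches half of its change at 42% of the stretch of the path in which the bonds change; C5-C9 reaches half of its change at 50% of that stretch.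

One more look is needed, on the other side of the summit, at what remains of the two bonds to C9 and at the energy there. 74% into the stretch of the path in which the bonds change, the electronic energy at B3LYP-D3(BJ)/def2-SVP in the gas phase stands at 30.1 kcal/mol above the minimum at the reactant end of the path; C6-C9 is 2.43 Å long (bond order 0.14), C5-C9 is 2.31 Å long (0.17). The point at 74% of that stretch is not the path's end: its energy stands 20.5 kcal/mol above the minimum at the product end of the path. For the step as drawn there is a 9.6 kcal/mol reaction energy in electronic energy between the minima at the two ends of the path at B3LYP-D3(BJ)/def2-SVP in the gas phase.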